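One bond has to be made and one has to be broken in `O=[N+]([O-])c1cccc([C@@H:1]2C[CH:7]=[CH:3][CH:6]=[CH:9]2)c1>>O=[N+]([O-])c1cccc([C:1]2=[CH:9][CH:6]=[CH:3][CH2:7]C2)c1`. H1-C7 forms. H1-C1 breaks.

As drawn, from left to right, this step is a [1,5]-sigmatropic hydrogen shift.

What is the reactant? It is a cyclohexadiene whose six-membered carbon ring consists of C1, C9, C6, C3, C7 and one unlabelled methylene carbon. A meta-nitrophenyl group stands on C1. The two double bonds of the ring are C3-C7 and C9-C6, and the single bond C6-C3 joins them.

What sits at the reacting atoms? C1 is a stereocentre as drawn, and its four partners are H1, a carbon of the benzene ring, C9 and the methylene carbon. C7 bears one hydrogen and is bonded to C3 and to the methylene carbon. That methylene carbon is bonded to both C1 and C7, so it closes the short way round the ring between the two atoms that exchange H1.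

What happens to the carbon-carbon bonds? Each of the four bonds along the chain from C1 to C7 changes its order in the same step. C1-C9 rises to a double bond, and C6-C3 rises to a double bond. C9-C6 drops to a single bond, and C3-C7 drops to a single bond. The carbon skeleton keeps all its connections.

What is new in the product? In `O=[N+]([O-])c1cccc([C:1]2=[CH:9][CH:6]=[CH:3][CH2:7]C2)c1`, the ring holds its double bonds at C1-C9 and C6-C3. C1 bears the aryl group and has lost its stereocentre, and C7 has become a second methylene carbon carrying the former H1.

The geometries come from B3LYP-D3(BJ)/def2-SVP; the barriers, electronic energies in the gas phase, count from the reactant at its lowest located minimum. This step's barrier reads 39.1 kcal/mol at B3LYP-D3(BJ)/def2-SVP and 39.8 kcal/mol at B3LYP-D3(BJ)/def2-TZVP, a move by +0.7 kcal/mol. Among the 502 steps of its class computed alike the median move is +1.4 kcal/mol; between +0.7 kcal/mol and +1.9 kcal/mol lie eight of ten: this step lies at the lower edge of that span. What to allow for on a next step of this class computed alike: 0.7 kcal/mol around the barrier at B3LYP-D3(BJ)/def2-SVP with the class's median added, as in eight of ten or more of these steps. Held against this step: the sum, 40.5 kcal/mol, lies 0.7 kcal/mol from the barrier at B3LYP-D3(BJ)/def2-TZVP, 39.8 kcal/mol: inside the allowance.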